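Begin at the reactant end of the path, before any bond has started to change. You have two partners in front of you, and the step as drawn runs `[CH:5]#[N+:1][CH2-:4].CO/[CH:9]=[CH:2]/C#N>>CO[C@H:9]1[CH2:4][N:1]=[CH:5][C@@H:2]1C#N`. As drawn, from left to right, this step is a 1,3-dipolar cycloaddition of a nitrile ylide to an alkene.

What is each molecule? The ylide is `[CH:5]#[N+:1][CH2-:4]`, a chain of three heavy atoms: C5, N1 and C4. C5 carries one hydrogen and is triply bonded to N1. N1 bears the formal positive charge. C4, a methylene end, bears the formal negative charge. So both ends of the chain are carbon, and hydrogen is all that they carry.

The alkene is `CO/[CH:9]=[CH:2]/C#N`, drawn trans. Look at the two carbons of its double bond. C9 holds a methoxy group and one hydrogen, and C2 holds a cyano group and one hydrogen.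

Which atoms meet? Read the product for that: `CO[C@H:9]1[CH2:4][N:1]=[CH:5][C@@H:2]1C#N`. It holds a five-membered ring. Walk round it and you pass C9, C4, N1, C5 and C2, and then you are back at C9. Two bonds form. C5-C2 joins the ylide's one-hydrogen end to the carbon with the cyano group. C4-C9 joins the methylene end to the carbon with the methoxy group. C2-C9 drops to a single bond. Every atom of both partners stands in the product, and nothing leaves.

And what sits where once the ring is closed? The methoxy group is still on C9 and the cyano group is still on C2, and each of these carbons keeps its hydrogen. They are ring neighbours, and both are drawn with a defined configuration. C4 is now a methylene group between N1 and C9. C5 keeps its hydrogen and is now bonded to C2. The triple bond of the ylide stands as a carbon-nitrogen double bond in the product, and the formal charges are gone: the product is drawn neutral.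

Energies are electronic, at B3LYP-D3(BJ)/def2-SVP in the gas phase, counted from the complex of the two partners; how far a bond has come means the share made of its change in Wiberg bond order between the path's two ends. The step has a barrier of 13.5 kcal/mol and a reaction energy of -52.9 kcal/mol. At the saddle point C5-C2 measures 2.41 Å (bond order 0.23) and C4-C9 measures 2.37 Å (bond order 0.29). 27%: so far, on the mean, the two forming bonds have come at the saddle point; over 166 steps of the class, computed alike, the median is 23%, and the middle eight tenths run from 17% to 27%: this step lies at the upper edge of that span, within a point of its end. Halved at the median of their reaction energies, -61.9 kcal/mol, these steps show a median of 22% at the saddle points of the more downhill half and of 24% in the other half: in this class the bonds have come less far at the saddle points of the more downhill steps; this step is of the less downhill half. Three classes, computed alike and ordered by their median reaction energies, each with that median and, behind it, the median of how far the bonds have come at its saddle points: this step's own class, 166 steps: -61.9 kcal/mol, 23%; 97 steps of the kind a transfer of two hydrogens from an amine borane to a carbonyl group: -15.3 kcal/mol, 38%; 58 steps of the kind a 1,5-electrocyclisation of a vinyldiazo compound to a 3H-pyrazole: -2.4 kcal/mol, 41%. In this step's class the bonds have come within 6 points of the class's median in eight of ten or more of the steps: so much to allow for on a next step of the class; less far the more downhill that next step is. For steps of this kind the more reliable ωB97M-V/def2-TZVP puts the reaction energy about 8 kcal/mol lower than B3LYP-D3(BJ)/def2-SVP does, which would make it about -61 kcal/mol for this step. At ωB97M-V/def2-TZVP the median reaction energy for this step's class would be about -70 kcal/mol in place of -61.9 kcal/mol. At ωB97M-V/def2-TZVP the median reaction energy for the 1,5-electrocyclisation of a vinyldiazo compound to a 3H-pyrazole would be about -9 kcal/mol in place of -2.4 kcal/mol.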